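`O=[C:1]=[C:5](Cl)Cl.CC(C)(C)[C:9]#[CH:7]`

Can you find the bonds to make, C5-C7 and C1-C9, and the bonds to break in `O=[C:1]=[C:5](Cl)Cl.CC(C)(C)[C:9]#[CH:7]>>CC(C)(C)[C:9]1=[CH:7][C:5](Cl)(Cl)[C:1]1=O`? The step drawn here, read from left to right, is a [2+2] cycloaddition of a ketene with an alkyne to a cyclobutenone. What do you have on the left? The ketene is a short chain: its oxygen is double-bonded to C1, C1 is double-bonded to C5, and C5 carries two chlorine atoms. Its partner, the alkyne, has the triple bond C9-C7. C7 is the end carbon and bears one hydrogen, and C9 bears a tert-butyl group. And on the right? The cyclobutenone is a single four-membered ring of C1, C9, C7 and C5, with C1 as its carbonyl carbon. Which atoms pair up? The new bond C5-C7 joins the carbon with the two chlorine atoms to the end carbon of the alkyne. The new bond C1-C9 joins the carbonyl carbon to the carbon with the tert-butyl group. What about the bonds to break? You lose none outright. C5-C1 drops to a single bond, and C9-C7 goes from triple to double, which gives the ring its one carbon-carbon double bond.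

A reaction energy is the difference between the separate, relaxed molecules of the two sides; both levels are run on one set of geometries, from B3LYP-D3(BJ)/def2-SVP; the energies are electronic, in the gas phase. From B3LYP/def2-SVP to B3LYP-D3(BJ)/def2-SVP this step's reaction energy goes from -52.4 kcal/mol to -59.2 kcal/mol: the reaction energy shifts by -6.8 kcal/mol. For this class (76 counted steps), the same change of level shifts the reaction energy by -5.5 kcal/mol in the median, by -7.5 kcal/mol to -4.1 kcal/mol in eight of ten; this step is among those counted and lies inside that span. For a further step of this class, the estimate of the reaction energy at B3LYP-D3(BJ)/def2-SVP is the value at B3LYP/def2-SVP less 5.5 kcal/mol, usually to within 2.0 kcal/mol (how far that span reaches from its median); that margin is on the change of level alone. On this step: -52.4 kcal/mol less 5.5 kcal/mol gives -57.9 kcal/mol, where B3LYP-D3(BJ)/def2-SVP gives -59.2 kcal/mol; the two values lie 1.3 kcal/mol apart, inside the margin.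

How often such an estimate holds was counted on some computed cases of the class; for further cases it may hold less often.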